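`CC(=O)[N-:1][N+:2](C)=[CH2:3].C/[CH:6]=[CH:4]\OC(F)(F)F`

The forecaster thought of the charges at once. It pictured a positive N2 set between C3 and a negative N1. Here is the step as drawn, and I read it atom by atom: `CC(=O)[N-:1][N+:2](C)=[CH2:3].C/[CH:6]=[CH:4]\OC(F)(F)F>>CC(=O)[N:1]1[N:2](C)[CH2:3][C@@H:6](C)[C@H:4]1OC(F)(F)F`

The step drawn here, read from left to right, is a 1,3-dipolar cycloaddition of an azomethine imine to an alkene. Partner A is `[CH2:3]=[N+:2](C)[N-:1]C(C)=O`, which bears N1, N2 and C3, and partner B is `C/[CH:6]=[CH:4]\OC(F)(F)F`, which bears C4 and C6.

I start with what is drawn. N1 carries the acetyl group. N2 carries a methyl group, and C3 is a methylene end. On the alkene, C4 carries the trifluoromethoxy group and C6 carries a methyl group. Two bonds form, C3-C6 and N1-C4. C3-N2 drops to a single bond. C6-C4 drops to a single bond. The drawn product holds a five-membered ring.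

Now I follow the forecaster step by step. It reasoned that the acetyl group would spread the negative charge of N1 into the carbonyl. That should make N1 a less eager end. It judged that C3 would be the electrophilic end next to the cationic N2. The forecaster expected the oxygen on C4 to feed the double bond and make C6 the nucleophilic carbon. It thought the three fluorines would blunt that donation. C6 should then reach toward C3, with N1-C4 trailing. The forecaster expected C3-C6 to be the shorter of the two forming bonds at the transition state.

Then the energy and the overall look. The forecaster argued that the acyl group would stabilise the dipole. It reasoned that the cis alkene would be only weakly activated. It guessed a figure for the barrier from those two points. The forecaster concluded that the transition state would be central.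

I leave it there and turn to the calculation. Is there a saddle point at all? Yes: the optimised structure has a single imaginary frequency of 393i cm-1. The path has a single stage.

I take the distances one at a time. I begin at the methylene end. The geometry has C3-C6 measuring 2.13 Å at the transition state. The forecast of 2.18 Å for C3-C6 turned out 0.05 Å too long, which counts as a hit.

Now the nitrogen end. Here I read N1-C4 measuring 2.34 Å. The forecast of 2.55 Å for N1-C4 turned out 0.21 Å too long.

I need a scale for those two distances. For that I take C3-C6 measuring 1.53 Å at the product end of the path and N1-C4 measuring 1.42 Å.

What does the motion across the saddle point look like? C3-C6 makes up 69% of the stretching of the two forming bonds in the imaginary mode, and N1-C4 makes up 31% of the stretching of the two forming bonds in the imaginary mode.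

How far have the bonds come? The bond orders are of Wiberg's kind, in the IAO basis and the charges are IAO charges, at B3LYP-D3(BJ)/def2-SVP. The new bonds stand at C3-C6 with a bond order of 0.42 at the transition state and N1-C4 with a bond order of 0.26. The bonds drawn double in the partners carry C3-N2 with a bond order of 1.35 and C6-C4 with a bond order of 1.47. C3-C6 has made 42% of its change in bond order, and N1-C4 has made 25% of its change in bond order. The two forming bonds have made 33% of their change in bond order on average. The blind forecast that the transition state would be central does not hold: this is an early transition state.

I weigh the partners next and find a net charge of -0.01 e on partner A at the transition state and a net charge of 0.01 e on partner B at the transition state. Then I check the frontier orbitals. The gap from the HOMO of partner A to the LUMO of partner B at B3LYP-D3(BJ)/def2-SVP, 6.4 eV, is larger than the gap from the HOMO of partner B to the LUMO of partner A at B3LYP-D3(BJ)/def2-SVP, 5.5 eV.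

The energy remains. Here the level is ωB97M-V/def2-TZVP//B3LYP-D3(BJ)/def2-SVP in the gas phase, energies are told in electronic energy and a barrier is measured from the separated molecules, save where something else is named. For the step as a whole I get a reaction energy that comes to -51.9 kcal/mol in electronic energy between the separate, relaxed molecules of the two sides at ωB97M-V/def2-TZVP//B3LYP-D3(BJ)/def2-SVP in the gas phase.

Then the climb. The calculation yields a barrier that comes to 12.9 kcal/mol in electronic energy above the separated molecules at ωB97M-V/def2-TZVP//B3LYP-D3(BJ)/def2-SVP in the gas phase. The blind forecast of 19.0 kcal/mol for the barrier in electronic energy above the separated molecules at ωB97M-V/def2-TZVP//B3LYP-D3(BJ)/def2-SVP in the gas phase turned out 6.1 kcal/mol too high.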